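Look at what sits on the reacting atoms in this reaction: `O=[S:2]1(=O)[CH2:8][CH:7]=[C:4](F)[CH2:5]1>>O=[S:2]=O.F[C:4]([CH:7]=[CH2:8])=[CH2:5]`. S2 carries two oxygens, each doubly bonded to it, and C4 carries a fluorine. As drawn, from left to right, this step is a cheletropic loss of sulfur dioxide from a 3-sulfolene to a diene.

What is the reactant, then? `O=[S:2]1(=O)[CH2:8][CH:7]=[C:4](F)[CH2:5]1` is a five-membered ring of one sulfur and four carbons, and S2 is that sulfur. Going round from S2, you meet C8, C7, C4 and C5, and C5 is bonded back to S2. Which of these atoms bear hydrogen? C8 and C5 are methylene groups, each bonded to S2. C7 bears one hydrogen, and C4 bears none, with the fluorine in its place. The ring's one carbon-carbon double bond is C7-C4, and the fluorine sits on a carbon of that double bond. Are the two sides of S2 alike? You can see that they differ: C5 is bonded to the fluorine-bearing C4, while C8 is bonded to C7, which bears hydrogen.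

Which bonds change? Two bonds break, C8-S2 and C5-S2, and these are the ring's two bonds to sulfur. S2 leaves with both of its oxygens as `O=S=O`. Among the carbons, C8-C7 rises to a double bond, C4-C5 rises to a double bond, and C7-C4 drops to a single bond. The four carbons stay linked in the same sequence, now as the open chain of the diene `[CH2:8]=[CH:7][C:4](=[CH2:5])F`, and C4 still bears the fluorine.

Barriers from the reactant at its lowest located minimum, in electronic energy, in the gas phase, on geometries optimised at B3LYP-D3(BJ)/def2-SVP. +5.5 kcal/mol: by so much this step's barrier moves from B3LYP-D3(BJ)/def2-SVP, 18.7 kcal/mol, to B3LYP-D3(BJ)/def2-TZVP, 24.2 kcal/mol. The 477 steps of its class computed alike show +5.2 kcal/mol in the median for that change, eight of ten between +3.7 kcal/mol and +6.3 kcal/mol: this step lies inside that span. A next step of this class computed alike: its barrier at B3LYP-D3(BJ)/def2-SVP plus the class's median, give or take 1.5 kcal/mol, is what to expect at B3LYP-D3(BJ)/def2-TZVP: it held in eight of ten or more of these steps. For this step the sum is 23.9 kcal/mol and the barrier at B3LYP-D3(BJ)/def2-TZVP 24.2 kcal/mol: 0.3 kcal/mol apart, within the allowance. This step's barrier is better taken from ωB97M-V/def2-TZVP, which on the same geometries gives 32.9 kcal/mol.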